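Here is the step for today, and you read it from the left: `C1C[CH:1]([OH:5])C1>>[H][H].C1C[C:1](=[O:5])C1`. What sits on C1? You find one hydrogen, H1, a hydroxyl group made of O5 and H5, and two methylene neighbours from the ring, which has four carbons as drawn. Which bonds must change? Read across the arrow. C1-H1 breaks, O5-H5 breaks, H5-H1 forms, and O5-C1 rises to a double bond. The two hydrogens leave as one molecule, `[H][H]`, and the ring stays closed in `O=C1CCC1`.

At the saddle point, C1, O5, H5 and H1 form a ring of four atoms. Where was that saddle point found? It and the minima on both sides were optimised at B3LYP-D3(BJ)/def2-SVP, and each other level you meet today is a single point on those geometries. So three questions lie open. How high is the barrier at each level? What does the reaction energy come to at each? And by how much does each level shift the barrier away from the value at the geometry's own level?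

The level is B3LYP-D3(BJ)/def2-SVP in the gas phase and the energies are given in electronic energy, unless something else is named; a barrier is counted from the minimum at the reactant end of the path. Begin with the geometry's own level, where the calculation gives a barrier in electronic energy above the minimum at the reactant end of the path at B3LYP-D3(BJ)/def2-SVP in the gas phase that comes to 84.7 kcal/mol. What do you get with the dispersion term removed? Here you have a barrier in electronic energy above the minimum at the reactant end of the path at B3LYP/def2-SVP//B3LYP-D3(BJ)/def2-SVP in the gas phase that comes to 85.3 kcal/mol. Now turn to the two levels with the other basis set. The first of them brings a barrier in electronic energy above the minimum at the reactant end of the path at M06-2X/def2-TZVP//B3LYP-D3(BJ)/def2-SVP in the gas phase that comes to 89.1 kcal/mol. The second comes out with a barrier in electronic energy above the minimum at the reactant end of the path at ωB97M-V/def2-TZVP//B3LYP-D3(BJ)/def2-SVP in the gas phase that comes to 87.3 kcal/mol.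

Now the reaction energies, in the same order. The geometry's own level has a 16.6 kcal/mol reaction energy in electronic energy between the minima at the two ends of the path at B3LYP-D3(BJ)/def2-SVP in the gas phase. Beside it stands a 16.3 kcal/mol reaction energy in electronic energy between the minima at the two ends of the path at B3LYP/def2-SVP//B3LYP-D3(BJ)/def2-SVP in the gas phase. With the other basis set you meet a 19.7 kcal/mol reaction energy in electronic energy between the minima at the two ends of the path at M06-2X/def2-TZVP//B3LYP-D3(BJ)/def2-SVP in the gas phase. Its partner level yields an 18.5 kcal/mol reaction energy in electronic energy between the minima at the two ends of the path at ωB97M-V/def2-TZVP//B3LYP-D3(BJ)/def2-SVP in the gas phase.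

Back to the barrier, and this time to the shifts. What does the dispersion term do? At B3LYP-D3(BJ)/def2-SVP, in electronic energy, the D3(BJ) dispersion term moves the barrier, counted from the minimum at the reactant end of the path, by 0.7 kcal/mol, which counts as about the same. And the step to the other basis set? Going from B3LYP-D3(BJ)/def2-SVP to M06-2X/def2-TZVP//B3LYP-D3(BJ)/def2-SVP, in electronic energy in the gas phase, raises the barrier, counted from the minimum at the reactant end of the path, by 4.5 kcal/mol. One level remains. Going from B3LYP-D3(BJ)/def2-SVP to ωB97M-V/def2-TZVP//B3LYP-D3(BJ)/def2-SVP, in electronic energy in the gas phase, raises the barrier, counted from the minimum at the reactant end of the path, by 2.6 kcal/mol.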